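`COc1ccc([C:4]2=[CH:7][O:9][C@@H:1]2C)cc1`

A para-methoxyphenyl group stands on C4, a ring carbon joined by a double bond to C7. C7 carries one hydrogen and is singly bonded to the ring oxygen, O9. O9 is also bonded to C1, a saturated carbon with a methyl group and one hydrogen, and C1 is singly bonded to C4. These links make a four-membered ring of three carbons and one oxygen. C1 is the one stereocentre of the reactant.

The reaction as drawn is `COc1ccc([C:4]2=[CH:7][O:9][C@@H:1]2C)cc1>>COc1ccc(/[C:4]([CH:7]=[O:9])=[CH:1]/C)cc1`. On the right-hand side the ring is gone. C7 has become an aldehyde carbon, still bearing its hydrogen, with O9 as its carbonyl oxygen. C4 keeps the aryl group and its link to C7, and it now carries a double bond to C1, which keeps its methyl group and hydrogen. The stereocentre is gone, and as drawn the methyl group and the aryl group lie on opposite sides of this double bond.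

Going through the two sides bond by bond, O9-C1 breaks. O9-C7 rises to a double bond. C4-C1 rises to a double bond. C7-C4 drops to a single bond. Each bond of the ring is touched, and the atoms that remain connected form the open chain C1, C4, C7, O9. Reactant and product are isomers, and the step has one molecule on each side. The question for this case is how high the saddle point between these two structures stands.

No structure was relaxed in a solvent: each number there rests on single points at the gas-phase geometries and is set against the gas phase; energies are electronic, at B3LYP-D3(BJ)/def2-SVP, the barrier counted from the minimum at the reactant end of the path; 0.5 kcal/mol or less counts as about the same. The calculation finds a barrier of 28.3 kcal/mol in the gas phase. The aryl group stays on C4 and the methyl group stays on C1 in both drawn structures. In the conductor-like model acetonitrile lowers the barrier by 1.5 kcal/mol and toluene lowers it by 0.8 kcal/mol. The aldehyde hydrogen of the product is the hydrogen that C7 carries in the ring. In SMD acetonitrile lowers the barrier by 1.4 kcal/mol and toluene lowers it by 0.7 kcal/mol. Which of the two continuum models is used, the conductor-like one or SMD, moves the barrier by no more than 0.5 kcal/mol for either solvent. By charge is meant the IAO charge. The labelled atoms are the ring atoms of the reactant as drawn, C1, C4, C7 and O9, and at them O9-C1 breaks, O9-C7 and C4-C1 rise to double bonds, and C7-C4 drops to a single bond. The labelled atoms bear 0.20 e more charge, whatever its sign, at the transition state than at the reactant end of the path. Of every 100 steps computed alike whose labelled atoms bear over 0.10 e more charge, signs aside, at the transition state, acetonitrile in the conductor-like model lowers the barrier in 64, leaves it about the same in 20 and raises it in 16: this step is one of the 64 with the lower barrier; in SMD acetonitrile lowers this step's barrier.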